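`C[C:1]#[N+:2][CH2-:6].C[C:4]#[C:3]c1ccccc1Cl>>C[C:1]1=[N:2][CH2:6][C:4](C)=[C:3]1c1ccccc1Cl`

`[CH:1]#[N+:2][CH2-:6].C[C:4]#[C:3]c1ccccc1Cl>>C[C:4]1=[C:3](c2ccccc2Cl)[CH:1]=[N:2][CH2:6]1`

Read from left to right, both reactions drawn here are of one class: each is a 1,3-dipolar cycloaddition of a nitrile ylide to an alkyne.

The single change between the two structures sits on C1: the methyl member has a methyl group there, the hydrogen member a hydrogen atom. Everything else in the two drawings is alike. One molecule in each member is the nitrile ylide, a chain of three heavy reacting atoms: C1 is triply bonded to N2, which has the formal positive charge, and N2 is joined to C6, a methylene end with the formal negative charge. The other molecule is an alkyne with a triple bond between C3 and C4. C3 carries a chlorophenyl ring, its chlorine on the ring carbon next to the point of attachment, and C4 carries a methyl group. Two new bonds form, C1-C3 and C6-C4, and no bond breaks. C3-C4 is a double bond in the product, and the carbon-nitrogen link from C1 to N2 is a double bond there too. The changed group stands directly on a reacting atom: C1 is one end of the new bond C1-C3. Each product is a five-membered ring running C1, N2, C6, C4, C3, with the methylene at C6 and the chlorophenyl ring on C3.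

A gap is called only where it is larger than 1.0 kcal/mol; no structure is optimised anew in the solvent model: the geometries are the gas-phase ones; the two barriers have one kind of zero: the separated molecules; electronic energy and the level B3LYP-D3(BJ)/def2-SVP hold for every barrier here. In the gas phase the calculation gives 3.9 kcal/mol for the methyl member and 7.7 kcal/mol for the hydrogen member, a gap of 3.8 kcal/mol with the methyl member as the lower. In a conductor-like polarizable continuum model of toluene the barrier is 5.0 kcal/mol for the methyl member and 8.9 kcal/mol for the hydrogen member; the gap is 3.9 kcal/mol, and the lower barrier is the methyl member's. The barriers move by +1.1 kcal/mol for the methyl member and by +1.2 kcal/mol for the hydrogen member between the gas phase and the conductor-like model of toluene; the gap between the two, counted as the hydrogen member's barrier less the methyl member's, changes from +3.8 kcal/mol to +3.9 kcal/mol, by 0.1 kcal/mol. For the 136 pairs counted in this class, which 153 reactions make up, the same change of medium moves a barrier by 1.0 kcal/mol in the median and a pair's gap by 0.3 kcal/mol, sizes without sign; eight of ten gaps move by 0.5 kcal/mol or less; among the 99 pairs with a called gap in the gas phase the order is the same in the conductor-like model of toluene for 94, the other way round for none and too close to call for 5; the count holds this pair too. For a further pair of this class, the gap in the gas phase carries over to the conductor-like model of toluene as it is, within 0.5 kcal/mol in eight cases of ten; against a gap's 0.3 kcal/mol, a barrier's own median move is 1.0 kcal/mol: twice as much or more; how true the continuum model is lies outside these numbers. This pair's gap moves by 0.1 kcal/mol, within the 0.5 kcal/mol that eight of ten keep; the pair's order holds: the methyl member has the lower barrier in the gas phase and in the conductor-like model of toluene.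

How often such an estimate holds was counted on some computed cases of the class; for further cases it may hold less often.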